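Question: how well can the barrier of this hydrogen shift from carbon to the neighbouring nitrogen be estimated before the molecule itself is treated, and how do the bond lengths at the saddle point compare with the estimates?

What can be said about this barrier before anything is computed for this molecule? The answer starts with the drawings. The reactant is `O=C1CN2C[C@@H]12`, written with labels as `O=C1C[N:7]2[C@H]1[CH2:6]2`. It holds a ring of four atoms that carries the ketone oxygen, joined to a ring of three atoms made of N7, C6 and the stereocentre. N7 belongs to both rings and bears no hydrogen. C6 is a methylene carbon, bonded directly to N7, and H6 is one of its two hydrogens.

The product is `O=C1C[NH+]2[CH-][C@@H]12`, with labels `O=C1C[NH+:7]2[C@H]1[CH-:6]2`. The skeleton of the two rings is drawn unchanged. N7 now carries the former H6 and a formal positive charge, and C6 keeps one hydrogen and a formal negative charge. Two bonds change: N7-H6 forms and C6-H6 breaks. H6 moves between two atoms that are themselves bonded, so the reacting atoms N7, C6 and H6 form a ring of three atoms at the transition state.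

How high is the climb for this molecule itself? The convention comes before the number: barriers are counted from the minimum at the reactant end of the path; unless something else is named they are given in electronic energy, in the gas phase, at ωB97M-V/def2-TZVP//B3LYP-D3(BJ)/def2-SVP. For this shift the computed path has a 66.6 kcal/mol barrier in electronic energy above the minimum at the reactant end of the path at ωB97M-V/def2-TZVP//B3LYP-D3(BJ)/def2-SVP in the gas phase. The charge-separated product lies at a reaction energy of 48.0 kcal/mol in electronic energy between the minima at the two ends of the path at ωB97M-V/def2-TZVP//B3LYP-D3(BJ)/def2-SVP in the gas phase. On the position of the saddle point along the path, the transition state is late.

Now the class, which is what is at hand when nothing is known of the single case.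

The members of the class share this much: N7-H6 forms, and C6-H6 breaks, from one reactant molecule, in the data set of Grambow, Pattanaik and Green, computed anew at B3LYP-D3(BJ)/def2-SVP. Nothing else is shared by rule. The numbers of the class are counted over 52 of the reactions of this class from the data set of Grambow, Pattanaik and Green that we have computed anew, drawn by lot, each with a path of our own that joins its two ends.

The anchor is a median barrier of the class of 75.6 kcal/mol in electronic energy above the minimum at the reactant end of the path. Beside it stands a median reaction energy of the class of 51.0 kcal/mol in electronic energy. The anchor is a median and is not this reaction's barrier.

How close does the card come for this molecule? In the comparison, the class card's estimate of 75.8 kcal/mol for the barrier in electronic energy above the minimum at the reactant end of the path at ωB97M-V/def2-TZVP//B3LYP-D3(BJ)/def2-SVP in the gas phase, made without this reaction, came out 9.2 kcal/mol too high. How good is the card over its own set? Its test yields a mean absolute error of 8.9 kcal/mol for the card's own estimate of the barrier in electronic energy (the median of the other members), each member left out in turn, and for 10% of the members the left-out estimate lies within two kcal/mol of the calculated barrier.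

What remains are the lengths. Where does H6 sit between its two partners at the saddle points? For the forming bond the card spans the range between a 10th-percentile N7-H6 length of 1.12 Å at the transition states of the class and a 90th-percentile N7-H6 length of 1.25 Å. For the breaking bond it has a median C6-H6 length of 1.39 Å. The optimised saddle point of this reaction has lengths of 1.16 Å for N7-H6 and 1.41 Å for C6-H6 at the transition state. For the forming bond, the class card's estimate of 1.18 Å for N7-H6 at the transition state, made without this reaction, came out 0.02 Å too long. For the breaking bond, the class card's estimate of 1.39 Å for C6-H6 at the transition state, made without this reaction, came out 0.02 Å too short.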